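Notes on the furan pair. Start with the ethyl member as drawn: `CC[c:6]1o[cH:3][cH:1][cH:2]1.CC(=O)OC[CH:8]=[O:9]>>CC[C@:6]12O[C@H:3]([CH:1]=[CH:2]1)[C@H:8](COC(C)=O)[O:9]2`. The chloro member is the same reaction with chlorine on the ring: `Cl[c:6]1o[cH:3][cH:1][cH:2]1.CC(=O)OC[CH:8]=[O:9]>>CC(=O)OC[C@@H:8]1[C@H:3]2O[C@:6](Cl)([CH:2]=[CH:1]2)[O:9]1`. Read the labels carefully. C6 is the ring carbon beside the ring oxygen that bears the varied group, ethyl or chloro, and C6-O9 is a new bond, so the change sits right on a reacting atom. C3 is the other carbon beside the ring oxygen; it bears hydrogen, and C3-C8 is the other new bond. C8 is the aldehyde carbon, and it carries the acetoxymethyl group in both members. C8-O9 drops to a single bond. Inside the old ring, C3-C1 and C2-C6 each drop to a single bond and C1-C2 rises to a double bond. In the drawn product the ring oxygen, C3, C8, O9 and C6 make a five-membered ring.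

The forecaster reasoned that the barrier would depend on how well the furan could push electron density toward the carbonyl carbon. It reasoned that positive character would gather on C6 at the transition state. The forecaster thought an ethyl group would stabilize that charge and make the furan richer in electrons. A chloro group would pull electron density out of the ring by induction and leave C6 less well supported. The forecaster expected the ethyl member to have the lower barrier and put a figure on the gap.

Energies now: unless something else is named, an energy here is an electronic energy at ωB97M-V/def2-TZVP on geometries from B3LYP-D3(BJ)/def2-SVP in the gas phase and a barrier is counted from the separated molecules. Taking the two barriers: the blind forecast that the ethyl member would have the lower barrier holds: the barrier in electronic energy above the separated molecules at ωB97M-V/def2-TZVP//B3LYP-D3(BJ)/def2-SVP in the gas phase for the chloro member, 21.0 kcal/mol, is higher than that for the ethyl member, 19.0 kcal/mol. For the size of the gap, the blind forecast of 3.0 kcal/mol for the gap by which the ethyl member would lie below the other, both barriers taken in electronic energy above the separated molecules at ωB97M-V/def2-TZVP//B3LYP-D3(BJ)/def2-SVP in the gas phase, came out 1.0 kcal/mol too large, which counts as a hit. With ethyl swapped for chlorine on C6, the barrier in electronic energy above the separated molecules at ωB97M-V/def2-TZVP//B3LYP-D3(BJ)/def2-SVP in the gas phase of the chloro member lies 2.0 kcal/mol above that of the ethyl member.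

Now the transition states, bond by bond. Bond orders are Wiberg bond orders in the IAO basis and charges are IAO charges, at B3LYP-D3(BJ)/def2-SVP. The varied group stands on C6. The bonds to ask about are C6-O9 and its partner C3-C8. At the transition state of the ethyl member, C3-C8 is further along than C6-O9, and at the transition state of the chloro member, C3-C8 is further along than C6-O9. Along the reaction path, the transition state is central in both members. Set side by side, the two members are about the same in the share of its change in bond order that C3-C8 has made, the share of its change in bond order that C6-O9 has made, the charge on C3, the charge on C8 and the charge on O9, all at the transition state.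

One reacting atom stays out of that list: C6, the carrier of the varied group. There, the charge on C6 at the transition state of the ethyl member, 0.33 e, is more positive than that at the transition state of the chloro member, 0.27 e.

Where does the step end? The reaction energy in electronic energy between the separate, relaxed molecules of the two sides at ωB97M-V/def2-TZVP//B3LYP-D3(BJ)/def2-SVP in the gas phase for the ethyl member, -3.2 kcal/mol, and that for the chloro member, -3.4 kcal/mol, are about the same.

Finally, the geometry's own level: the barrier in electronic energy above the separated molecules at B3LYP-D3(BJ)/def2-SVP in the gas phase for the chloro member, 18.6 kcal/mol, is higher than that for the ethyl member, 16.7 kcal/mol.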